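At the reactant end of the path, before any bond has started to change, the molecule is `[C-]#[N+]c1cc(F)cc(F)c1`: a benzene ring of six carbons that bears two fluorine atoms and, on a third ring carbon, an isocyano group. The whole step, with its reacting atoms labelled, is drawn as `Fc1cc(F)c[c:7]([N+:3]#[C-:6])c1>>Fc1cc(F)c[c:7]([C:6]#[N:3])c1`. The step drawn here, read from left to right, is a rearrangement of an isocyanide to a nitrile.

Three atoms carry the labels. C7 is the ring carbon that holds the isocyano group. N3 is the atom of that group bonded to the ring, and it is drawn with a formal positive charge. C6 is the terminal atom of the group, a carbon bonded to N3 alone and drawn with a formal negative charge. At this end of the path, then, the ring reaches the group through nitrogen, and the group's carbon stands at the open end.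

At the other end stands `[N:3]#[C:6][c:7]1cc(F)cc(F)c1`. The ring is the same ring with the same two fluorine atoms, but C7 now holds a cyano group through C6, and N3 is the terminal atom, bonded to C6 alone. The product is drawn with no formal charges. Exactly two bonds change on the drawn structures. C7-C6 forms and C7-N3 breaks. The triple bond within the group is drawn as a triple bond on both sides, and the group is attached by its other end. Reactant and product hold the same atoms, so a single molecule runs through the whole step, with no partner joining or leaving.

The surroundings of the reacting atoms are plain as drawn. C7 has two ring neighbours, and each of them carries a hydrogen. The two fluorine atoms stand one ring position further out, on the two carbons meta to C7, and the ring carbon para to C7 lies between those two and carries a hydrogen. Neither N3 nor C6 bears any substituent beyond the atoms named here. What the path between these two structures can tell is how far C7-C6 and C7-N3 have come at its saddle point.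

A bond's progress is the share made of its change in Wiberg bond order from end to end of the path; the energies, electronic, in the gas phase, at B3LYP-D3(BJ)/def2-SVP, count from the minimum at the reactant end of the path. The barrier comes to 42.5 kcal/mol, the reaction energy to -19.2 kcal/mol. The saddle point has C7-C6 at 1.64 Å (bond order 0.67) and C7-N3 at 1.77 Å (bond order 0.46). On the mean the two forming and breaking bonds have come 59% of their way at the saddle point; the 195 steps of its class computed alike show a median of 61%, eight of ten between 53% and 62%: this step lies inside that span. Its class beside two others computed alike, in the order of their median reaction energies; each gives that median and the median of how far the bonds have come at the saddle points: a 1,3-dipolar cycloaddition of an azimine to an alkyne, 158 steps: -51.5 kcal/mol, 30%; this step's class, 195 steps: -19.3 kcal/mol, 61%; a four-electron ring opening of a 1-azetine, 284 steps: -6.2 kcal/mol, 46%. In this step's class the bonds have come within 8 points of the class's median in eight of ten or more of the steps: so much to allow for on a next step of the class.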